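Student: In `O=[N+]([O-])/[CH:1]=[CH:5]/[CH2:7][SiH3:9]>>O=[N+]([O-])[C@H:1]([CH:5]=[CH2:7])[SiH3:9]`, which bonds have to change, and how far does the barrier of this step depend on the kind of calculation behind it?

Tutor: Si9-C1 has to be made and Si9-C7 has to be broken. The step drawn here, read from left to right, is a 1,3-silyl shift of an allylsilane.

Look at the reactant, `O=[N+]([O-])/[CH:1]=[CH:5]/[CH2:7][SiH3:9]`. It is a neutral chain of three carbons, C1, C5 and C7, with a nitro group at one end and a silyl group at the other. C1 bears the nitro group and one hydrogen. C5 bears one hydrogen. C7 is a methylene carbon with two hydrogens, and it holds Si9, whose other three bonds go to hydrogen. C1-C5 is drawn as the double bond, and the drawing places the nitro group and C7 on opposite sides of it. In the reactant, Si9 and C1 share no bond: C5 and C7 stand between them. The nitro group is drawn with a positive nitrogen and a negative oxygen, on both sides of the arrow. Nothing enters and nothing leaves, and reactant and product are isomers.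

Beside the two silicon bonds, the carbon frame changes as well. C7-C5 rises to a double bond. C5-C1 drops to a single bond.

The product, `[CH2:7]=[CH:5][C@H:1]([SiH3:9])[N+](=O)[O-]`, has Si9 on C1 and a new double bond between C5 and C7, with C7 as a methylene end. C1 now bears four different groups: the nitro group, the silyl group, a hydrogen and the vinyl group. It is drawn as a stereocentre with one defined configuration.

Counted from the reactant at its lowest located minimum: electronic energies, gas phase, geometries from B3LYP-D3(BJ)/def2-SVP throughout. -1.6 kcal/mol: by so much this step's barrier moves from B3LYP/def2-SVP, 46.1 kcal/mol, to B3LYP-D3(BJ)/def2-SVP, 44.5 kcal/mol. Over 138 steps of the class, computed alike, that change has a median of -1.6 kcal/mol; its middle eight tenths run from -2.6 kcal/mol to -0.4 kcal/mol: this step lies inside that span. A next step of this class computed alike: its barrier at B3LYP/def2-SVP plus the class's median, give or take 1.2 kcal/mol, is what to expect at B3LYP-D3(BJ)/def2-SVP: it held in eight of ten or more of these steps. For this step the sum is 44.5 kcal/mol and the barrier at B3LYP-D3(BJ)/def2-SVP 44.5 kcal/mol: 0.0 kcal/mol apart, within the allowance; with nothing added the two barriers lie 1.6 kcal/mol apart; this step is itself among the 138 steps counted.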